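In the reactant `C=[C:5]=[CH:8][C:4](N)(N)[OH:7]`, C4 carries two amino groups and the hydroxyl oxygen O7, and it is bonded to C8, the hydrogen-bearing end of an allene. C5 is the central carbon of that allene, doubly bonded to C8 on one side and to a terminal methylene group on the other. In the product `C=[C:5]([OH:7])[CH:8]=[C:4](N)N`, the hydroxyl group sits on C5, and the two amino groups remain on C4. Reading one drawing against the other gives the changes of the step. C5-O7 forms. C4-O7 breaks. C5-C8 drops to a single bond, and C4-C8 rises to a double bond. The methylene end keeps its double bond to C5, so the product is drawn as a diene with the hydroxyl group on an inner carbon and both amino groups at one terminus. The hydroxyl group thus moves from C4 to C5 across C8, and at the saddle point the reacting atoms C4, C8, C5 and O7 form a ring of four atoms.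

The saddle point and the minima on both sides were optimised at B3LYP-D3(BJ)/def2-SVP; every other level treated below is a single point on those structures. Two questions are open for this case. How high is the barrier of the hydroxyl shift at the level of the optimisation? What do the other levels give for the same saddle point?

A convention is needed before any energy: what follows is electronic energy at B3LYP-D3(BJ)/def2-SVP in the gas phase wherever nothing else is named, with each barrier counted from the minimum at the reactant end of the path. For the transfer of O7, the optimisation level yields a barrier of 41.8 kcal/mol in electronic energy above the minimum at the reactant end of the path at B3LYP-D3(BJ)/def2-SVP in the gas phase. The companion quantity for the step is a reaction energy in electronic energy between the minima at the two ends of the path at B3LYP-D3(BJ)/def2-SVP in the gas phase that comes to -28.8 kcal/mol.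

The next level in order of name is the same one with the dispersion term left out, where the single points show a barrier of 42.3 kcal/mol in electronic energy above the minimum at the reactant end of the path at B3LYP/def2-SVP//B3LYP-D3(BJ)/def2-SVP in the gas phase. As to what that term contributes, at B3LYP-D3(BJ)/def2-SVP, in electronic energy, the D3(BJ) dispersion term moves the barrier, counted from the minimum at the reactant end of the path, by 0.5 kcal/mol, which counts as about the same. Between the two end minima this level has a reaction energy in electronic energy between the minima at the two ends of the path at B3LYP/def2-SVP//B3LYP-D3(BJ)/def2-SVP in the gas phase that comes to -28.9 kcal/mol.

The remaining level differs in both its name and its basis set, and the calculation there finds a barrier of 50.4 kcal/mol in electronic energy above the minimum at the reactant end of the path at M06-2X/def2-TZVP//B3LYP-D3(BJ)/def2-SVP in the gas phase. The product side is described by a reaction energy in electronic energy between the minima at the two ends of the path at M06-2X/def2-TZVP//B3LYP-D3(BJ)/def2-SVP in the gas phase that comes to -23.9 kcal/mol. For the comparison of barriers, set against B3LYP-D3(BJ)/def2-SVP, M06-2X/def2-TZVP//B3LYP-D3(BJ)/def2-SVP raises the barrier, counted from the minimum at the reactant end of the path, by 8.6 kcal/mol, both in electronic energy in the gas phase.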